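`CC[C@:6]1(c2cccc([N+](=O)[O-])c2)[CH2:1][C:3](=O)[O:9]1`

Question: how does the barrier to loss of carbon dioxide from a lactone depend on the group on C6, with a 3-nitrophenyl group in one member and a cyclopropyl group in the other?

The two reactants, `CC[C@:6]1(c2cccc([N+](=O)[O-])c2)[CH2:1][C:3](=O)[O:9]1` and `CC[C@@:6]1(C2CC2)[CH2:1][C:3](=O)[O:9]1`, are four-membered lactones. In each ring C6 is bonded to O9 and C1, and it carries an ethyl group and the group that varies. C1 is a methylene, and C3 is the carbonyl carbon bonded to C1 and O9. The varied group sits directly on C6, one end of the breaking bond C6-O9. In the reaction C1-C3 and C6-O9 break, C1-C6 rises to a double bond and O9-C3 gains double-bond character, giving carbon dioxide and an alkene.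

From these structures the forecaster reasoned that the transition state would carry a share of positive charge on C6. It reasoned that a group on C6 able to donate into an emerging empty orbital would lower the barrier. The forecaster expected a group that withdraws electron density to raise the barrier. The forecaster judged cyclopropyl to be an excellent donor toward an adjacent cationic centre. It thought the bent ring bonds would overlap well with the empty orbital. An aryl group should also help by conjugation, but the nitro group in the meta position should pull density out of the ring. The forecaster concluded that the 3-nitrophenyl group would be the weaker donor of the two. It expected the cyclopropyl member to have the lower barrier, and it guessed the size of the gap.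

Unless something else is named, an energy here is an electronic energy at ωB97M-V/def2-TZVP on geometries from B3LYP-D3(BJ)/def2-SVP in the gas phase, and a barrier is counted from the reactant at its lowest located minimum. For the direction: the blind forecast that the cyclopropyl member would have the lower barrier holds: the barrier in electronic energy above the reactant at its lowest located minimum at ωB97M-V/def2-TZVP//B3LYP-D3(BJ)/def2-SVP in the gas phase for the 3-nitrophenyl member, 39.5 kcal/mol, is higher than that for the cyclopropyl member, 35.6 kcal/mol. The blind forecast of 3.0 kcal/mol for the gap by which the cyclopropyl member would lie below the other, both barriers taken in electronic energy above the reactant at its lowest located minimum at ωB97M-V/def2-TZVP//B3LYP-D3(BJ)/def2-SVP in the gas phase, came out 0.9 kcal/mol too small, which counts as a hit. In the calculation, the barrier in electronic energy above the reactant at its lowest located minimum at ωB97M-V/def2-TZVP//B3LYP-D3(BJ)/def2-SVP in the gas phase of the 3-nitrophenyl member lies 3.9 kcal/mol above that of the cyclopropyl member.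

Next come the two breaking bonds at the transition state of each member. By bond order is meant the Wiberg bond order in the IAO basis, by charge the IAO charge, at B3LYP-D3(BJ)/def2-SVP. The varied group stands on C6, and the bond to ask about is C6-O9, then C1-C3. Take the 3-nitrophenyl member: at the transition state of the 3-nitrophenyl member, C6-O9 is further along than C1-C3. Take the cyclopropyl member next: at the transition state of the cyclopropyl member, C1-C3 is less advanced than C6-O9. Along the path from reactant to products, the transition state is central in both members. Beyond the bonds taken singly, the two members are about the same in the mean share of their change in bond order that the two breaking bonds have made, the charge on C1, the charge on C6, the charge on O9, the charge on C3 and the synchronicity, all at the transition state.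

At the end of the step carbon dioxide and the alkene stand apart, and the reaction energy in electronic energy between the separate, relaxed molecules of the two sides at ωB97M-V/def2-TZVP//B3LYP-D3(BJ)/def2-SVP in the gas phase for the cyclopropyl member, -3.9 kcal/mol, is higher than that for the 3-nitrophenyl member, -6.7 kcal/mol. A last look goes to the method that supplied the geometries, where the barrier in electronic energy above the reactant at its lowest located minimum at B3LYP-D3(BJ)/def2-SVP in the gas phase for the 3-nitrophenyl member, 34.1 kcal/mol, is higher than that for the cyclopropyl member, 31.4 kcal/mol.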